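In `Fc1c(F)c(F)c([C:6]#[N+:2][CH-:1][C:3](C(F)(F)F)=[O:8])c(F)c1F>>Fc1c(F)c(F)c(-[c:6]2[o:8][c:3](C(F)(F)F)[cH:1][n:2]2)c(F)c1F`, one bond has to be made, C6-O8, and none has to be broken. The step drawn here, read from left to right, is a ring closure of a C-acyl nitrile ylide to an oxazole. The reactant `[O:8]=[C:3]([CH-:1][N+:2]#[C:6]c1c(F)c(F)c(F)c(F)c1F)C(F)(F)F` can be read along its chain. C6 carries the pentafluorophenyl ring and is triply bonded to N2, which bears the formal positive charge. N2 is joined to C1, a carbon with one hydrogen and the formal negative charge. C1 is joined to C3, which carries the trifluoromethyl group and is doubly bonded to O8. The new bond joins the two ends of this chain, C6 and O8, and closes a ring. The product `Fc1c(F)c(F)c(-[c:6]2[n:2][cH:1][c:3](C(F)(F)F)[o:8]2)c(F)c1F` has a five-membered ring with one oxygen and one nitrogen in it. In this ring, C3-O8 drops to a single bond and C1-C3 rises to a double bond, while C6-N2, drawn triple in the reactant, is drawn double.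

The saddle point and the minima on both sides were optimised at B3LYP-D3(BJ)/def2-SVP; every other level named below is a single point on those geometries. How high is the barrier to closing C6-O8 at each level? How far does the number differ from level to level? And what is the reaction energy at each? Energies are given in electronic energy at B3LYP-D3(BJ)/def2-SVP in the gas phase and a barrier is counted from the reactant at its lowest located minimum, unless something else is named.

The shifts come before the barriers. Take a change of basis set alone: in electronic energy in the gas phase, the change from B3LYP-D3(BJ)/def2-SVP to B3LYP-D3(BJ)/6-31G(d)//B3LYP-D3(BJ)/def2-SVP moves the barrier, counted from the reactant at its lowest located minimum, by 0.4 kcal/mol: the two values count as about the same. A change of both functional and basis set comes next: in electronic energy in the gas phase, the change from B3LYP-D3(BJ)/def2-SVP to M06-2X/6-311+G(d,p)//B3LYP-D3(BJ)/def2-SVP moves the barrier, counted from the reactant at its lowest located minimum, by 0.5 kcal/mol: the two values count as about the same. A third level again differs in both: in electronic energy in the gas phase, the change from B3LYP-D3(BJ)/def2-SVP to ωB97M-V/def2-TZVP//B3LYP-D3(BJ)/def2-SVP lowers the barrier, counted from the reactant at its lowest located minimum, by 1.2 kcal/mol. The fourth level has the basis set of the geometry's own level with another functional: in electronic energy in the gas phase, the change from B3LYP-D3(BJ)/def2-SVP to ωB97X-D/def2-SVP//B3LYP-D3(BJ)/def2-SVP moves the barrier, counted from the reactant at its lowest located minimum, by 0.1 kcal/mol: the two values count as about the same. For the closure of C6-O8, keeping the structures of the saddle point and of the minima on both sides as B3LYP-D3(BJ)/def2-SVP gave them, the barrier in electronic energy above the reactant at its lowest located minimum in the gas phase is 2.0 kcal/mol at B3LYP-D3(BJ)/def2-SVP, 1.6 kcal/mol at B3LYP-D3(BJ)/6-31G(d), 2.5 kcal/mol at M06-2X/6-311+G(d,p), 0.8 kcal/mol at ωB97M-V/def2-TZVP and 1.9 kcal/mol at ωB97X-D/def2-SVP.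

What does the whole step come to in energy from reactant to product? The geometry's own level gives a reaction energy of -37.6 kcal/mol in electronic energy between the reactant and the product, each at its lowest located minimum at B3LYP-D3(BJ)/def2-SVP in the gas phase. Taken in the same order, the other levels start with a reaction energy of -39.3 kcal/mol in electronic energy between the reactant and the product, each at its lowest located minimum at B3LYP-D3(BJ)/6-31G(d)//B3LYP-D3(BJ)/def2-SVP in the gas phase. Then comes a reaction energy of -44.5 kcal/mol in electronic energy between the reactant and the product, each at its lowest located minimum at M06-2X/6-311+G(d,p)//B3LYP-D3(BJ)/def2-SVP in the gas phase. Next stands a reaction energy of -46.3 kcal/mol in electronic energy between the reactant and the product, each at its lowest located minimum at ωB97M-V/def2-TZVP//B3LYP-D3(BJ)/def2-SVP in the gas phase. The series closes with a reaction energy of -44.9 kcal/mol in electronic energy between the reactant and the product, each at its lowest located minimum at ωB97X-D/def2-SVP//B3LYP-D3(BJ)/def2-SVP in the gas phase.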